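How high is the barrier for `O=C1CC[N+:7](=[CH2:3])[N-:6]1.Clc1ccc([C:9]#[CH:1])cc1>>O=C1CC[N:7]2[CH2:3][CH:1]=[C:9](c3ccc(Cl)cc3)[N:6]12`, and what does the transition state look like?

Good question, so let us take it slowly. On seeing only the structures, the forecaster thought that the ring molecule should react through a three-atom unit running from C3 through N7 to N6.

Look at what is drawn. The left-hand molecule is built on a five-membered ring. Its two nitrogens are N6 and N7. N7 carries a formal plus charge and a double bond to the outer carbon C3, while N6 carries a formal minus charge and stands next to the carbonyl carbon. The other molecule has a triple bond between C1 and C9, with a hydrogen on C1 and a chlorophenyl group on C9. C3-C1 and N6-C9 form, C1-C9 drops to a double bond, and C3-N7 drops to a single bond. The product holds two five-membered rings that share the nitrogen-nitrogen bond.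

The forecaster reasoned that C3 should be the electrophilic end and that N6 should be the nucleophilic end. It reasoned that C1 should carry the larger coefficient of the filled alkyne orbital, since the chlorophenyl group should drain density from C9. It expected the C3-C1 contact to run ahead of the N6-C9 contact. The forecaster expected the aryl group on C9 to keep the N6-C9 contact long. It guessed a value for each of the two distances.

For the energy, the forecaster reasoned that delocalisation onto the carbonyl should steady the three-atom unit, and that the alkyne should have to bend on the way. It guessed one figure for the barrier from these two thoughts. The forecaster concluded that the transition state should lie early since the step should be strongly exothermic and both forming bonds should still be long.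

Now to the calculation. The step drawn here, read from left to right, is a 1,3-dipolar cycloaddition of an azomethine imine to an alkyne. Partner A is `[CH2:3]=[N+:7]1CCC(=O)[N-:6]1`, which bears C3, N6 and N7, and partner B is `[CH:1]#[C:9]c1ccc(Cl)cc1`, which bears C1 and C9.

Begin with the geometry. The optimised saddle point has C3-C1 measuring 2.11 Å at the transition state. The forecast of 2.15 Å for C3-C1 was 0.04 Å too long, which counts as a hit. At the nitrogen end, the same structure has N6-C9 measuring 2.54 Å. The forecast of 2.45 Å for N6-C9 was 0.09 Å too short, which counts as a hit. The product has C3-C1 measuring 1.51 Å at the product end of the path and N6-C9 measuring 1.41 Å.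

How far have the bonds come at the saddle point? The bond orders are of Wiberg's kind, in the IAO basis and the charges are IAO charges, at B3LYP-D3(BJ)/def2-SVP. The computed structure has a C3-C1 bond order of 0.38 at the transition state and an N6-C9 bond order of 0.17. For the bonds already present, it has a C3-N7 bond order of 1.38 and a C1-C9 bond order of 2.46. C3-C1 has covered 36% of the way to its product bond order, and N6-C9 has covered 16% of the way to its product bond order. The two forming bonds have made 26% of their change in bond order on average. The blind forecast that the transition state would be early holds: the transition state is early. The path has a single stage, and along the path C3-C1 changes before N6-C9.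

Next, the frontier orbitals. Partner A has the HOMO of partner A at -6.2 eV at B3LYP-D3(BJ)/def2-SVP and the LUMO of partner A at -1.7 eV at B3LYP-D3(BJ)/def2-SVP. Partner B has the HOMO of partner B at -6.5 eV at B3LYP-D3(BJ)/def2-SVP and the LUMO of partner B at -1.3 eV at B3LYP-D3(BJ)/def2-SVP. Across the two partners, the gap from the HOMO of partner A to the LUMO of partner B at B3LYP-D3(BJ)/def2-SVP, 4.9 eV, and the gap from the HOMO of partner B to the LUMO of partner A at B3LYP-D3(BJ)/def2-SVP, 4.9 eV, are about the same.

That leaves the energy. Here the level is ωB97M-V/def2-TZVP//B3LYP-D3(BJ)/def2-SVP in the gas phase, energies are told in electronic energy and a barrier is measured from the separated molecules, save where something else is named. For the whole step the calculation gives a reaction energy that comes to -58.2 kcal/mol between the separate, relaxed molecules of the two sides, in electronic energy at ωB97M-V/def2-TZVP//B3LYP-D3(BJ)/def2-SVP in the gas phase. Reaching the saddle point costs each partner some distortion, and the electronic distortion energy of partner A at B3LYP-D3(BJ)/def2-SVP in the gas phase, 10.6 kcal/mol, is larger than that of partner B, 9.0 kcal/mol. The 10.6 kcal/mol of electronic energy to distort partner A, the 9.0 kcal/mol of electronic energy to distort partner B and the electronic interaction energy of -16.5 kcal/mol between them add up to the barrier of 3.1 kcal/mol in electronic energy above the separated molecules at B3LYP-D3(BJ)/def2-SVP in the gas phase. The final figure for the climb is a barrier of 8.9 kcal/mol above the separated molecules, in electronic energy at ωB97M-V/def2-TZVP//B3LYP-D3(BJ)/def2-SVP in the gas phase. The blind forecast of 13.0 kcal/mol for the barrier in electronic energy above the separated molecules at ωB97M-V/def2-TZVP//B3LYP-D3(BJ)/def2-SVP in the gas phase was 4.1 kcal/mol too high.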